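`N#Cc1ccc([C:6]2=[CH:5][CH2:4][CH2:1]2)cc1>>N#Cc1ccc([C:6]([CH:5]=[CH2:4])=[CH2:1])cc1`

`O=C(C(F)(F)F)[C:6]1=[CH:5][CH2:4][CH2:1]1>>O=C(C(F)(F)F)[C:6]([CH:5]=[CH2:4])=[CH2:1]`

Each of the two reactions drawn here, read from left to right, is an electrocyclic ring opening of a cyclobutene.

One change between the two drawings: the group on C6 is 4-cyanophenyl in the 4-cyanophenyl member and trifluoroacetyl in the trifluoroacetyl member. The labels run alike in both, so the rest gets told once. Each reactant is a cyclobutene, a ring of four carbons: C6, C5, C4, C1. C5-C6 is the ring double bond. C5 carries one hydrogen, C4 and C1 carry two each, and C6 carries the group and no hydrogen. C4-C1 breaks, and that opens the ring. No new bond forms between atoms that were apart. C5-C6 drops to a single bond. C4-C5 rises to a double bond, and C6-C1 rises to a double bond. The changed group sits directly on C6, an atom whose bonds to C5 and C1 both change, and C6 is bonded to C1, one end of the breaking bond. In the 4-cyanophenyl member C6 is bonded to a benzene ring with the cyano group para to it. In the trifluoroacetyl member C6 is bonded to a carbonyl carbon that bears a trifluoromethyl group. Each product is an open-chain conjugated diene, chain C1, C6, C5, C4, with methylene ends at C1 and C4 and the group still on C6.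

No structure is optimised anew in the solvent model: the geometries are the gas-phase ones; a gap is called only where it is larger than 1.0 kcal/mol; the numbers compared are electronic energies at B3LYP-D3(BJ)/def2-SVP; for either member a barrier is the height above the reactant at its lowest located minimum. In the gas phase the calculation gives 35.4 kcal/mol for the 4-cyanophenyl member and 34.1 kcal/mol for the trifluoroacetyl member: the trifluoroacetyl member has the lower barrier, by 1.3 kcal/mol. In a conductor-like polarizable continuum model of acetonitrile the barrier is 35.3 kcal/mol for the 4-cyanophenyl member and 33.6 kcal/mol for the trifluoroacetyl member, a gap of 1.7 kcal/mol with the trifluoroacetyl member as the lower. Going from the gas phase to the conductor-like model of acetonitrile, the barrier of the 4-cyanophenyl member moves by -0.1 kcal/mol, that of the trifluoroacetyl member by -0.5 kcal/mol; the gap between the two, counted as the trifluoroacetyl member's barrier less the 4-cyanophenyl member's, changes from -1.3 kcal/mol to -1.7 kcal/mol, by 0.4 kcal/mol. Among 177 counted pairs that 120 reactions of the class form, barriers move by 0.2 kcal/mol in the median, gaps by 0.2 kcal/mol, each taken without its sign; in eight of ten pairs the gap moves by 0.4 kcal/mol at most; 110 of the pairs have a gap that is called in the gas phase: in the conductor-like model of acetonitrile the order is kept in 108 of these, turned round in none and too close to call in 2; the count takes in this pair too. For a further pair of this class, take the gap in the gas phase as the estimate of the gap in the conductor-like model of acetonitrile, usually to within 0.4 kcal/mol; the barriers themselves move no further in this class: 0.2 kcal/mol in the median against 0.2 kcal/mol; how true the continuum model is lies outside these numbers. This pair's own move of the gap, 0.4 kcal/mol, lies within the 0.4 kcal/mol that covers eight cases of ten; the order of the two holds, with the trifluoroacetyl member the lower in the gas phase as in the conductor-like model of acetonitrile.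

How often such an estimate holds was counted on some computed cases of the class; for further cases it may hold less often.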